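`C[CH:9]=[N+:7]=[N-:4].C[C:2]#[C:6]C1CCCC1`

What is "the barrier" of the step below, and how high is it?

The ring of atoms in which the bonds change has five members, C9, N7, N4, C2 and C6, and the reaction as drawn shows where each one starts and ends: `C[CH:9]=[N+:7]=[N-:4].C[C:2]#[C:6]C1CCCC1>>C[C@H:9]1[N:7]=[N:4][C:2](C)=[C:6]1C1CCCC1`. The reactant on the left holds a chain of three atoms, C9, N7 and N4, with a formal plus charge on N7 and a formal minus charge on N4. C9 also carries a methyl group and one hydrogen. The other reactant offers the triple bond C6-C2, with a methyl group on C2 and a cyclopentyl ring on C6. The two ends of the chain meet the two ends of the triple bond. Two bonds form: C9-C6 and N4-C2. C9-N7 drops to a single bond, and C6-C2 drops to a double bond. The formal charges are gone in the product.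

The step drawn here, read from left to right, is a 1,3-dipolar cycloaddition of a diazo compound to an alkyne.

How high is the saddle point between these structures? From which zero is that height counted, and in which kind of energy? How far does the number move when the same structures go to other levels?

To fix the terms, what follows is electronic energy at ωB97M-V/def2-TZVP on geometries from B3LYP-D3(BJ)/def2-SVP in the gas phase, with each barrier counted from the separated molecules, wherever nothing else is named. The path from the two reactants crosses a 16.8 kcal/mol barrier above the separated molecules, in electronic energy at ωB97M-V/def2-TZVP//B3LYP-D3(BJ)/def2-SVP in the gas phase.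

The geometries can stay as they are while the level changes. Level after level on the same structures (the saddle point and the minima on both sides, from B3LYP-D3(BJ)/def2-SVP), the barrier in electronic energy above the separated molecules in the gas phase reads 13.7 kcal/mol at B3LYP-D3(BJ)/def2-SVP, 12.3 kcal/mol at B3LYP-D3(BJ)/6-31G(d), 16.5 kcal/mol at M06-2X/6-311+G(d,p) and 16.8 kcal/mol at ωB97M-V/def2-TZVP. Two of these numbers can be set against the level that supplied the geometries. In the first comparison, from B3LYP-D3(BJ)/def2-SVP to B3LYP-D3(BJ)/6-31G(d)//B3LYP-D3(BJ)/def2-SVP the barrier, counted from the separated molecules, falls by 1.4 kcal/mol; both barriers are in electronic energy in the gas phase. In the second, from B3LYP-D3(BJ)/def2-SVP to M06-2X/6-311+G(d,p)//B3LYP-D3(BJ)/def2-SVP the barrier, counted from the separated molecules, rises by 2.8 kcal/mol; both barriers are in electronic energy in the gas phase.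

Where does the step lead? It leads to the ring drawn on the right of the reaction, with C2 and C6 joined by a double bond.

The step has a reaction energy that comes to -53.2 kcal/mol between the minima at the two ends of the path, in electronic energy at ωB97M-V/def2-TZVP//B3LYP-D3(BJ)/def2-SVP in the gas phase.

The step has a reaction energy that comes to -48.3 kcal/mol between the minima at the two ends of the path, in electronic energy at B3LYP-D3(BJ)/def2-SVP in the gas phase.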